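What barrier does the step `n1cnc2c(ncn2[C@H]2[C@@H]([C@@H]([C@H](O2)[C:2]#[CH:5])O)O)c1NC1CC1.C1CC([N:1]=[N+:9]=[N-:6])CCC1>>C1CCC([n:1]2[n:9][n:6][cH:5][c:2]2[C@@H]2[C@@H](O)[C@H]([C@H](n3cnc4c3ncnc4NC3CC3)O2)O)CC1` have, and how long are C5-N6 and C2-N1 at its transition state?

The forecaster pictured the azide adding across the terminal alkyne in one uncatalysed thermal step. The forecaster was given the structures, the bonds that change, the method and the questions, and no number. The forecaster judged the alkyne to be only slightly activated, with no conjugating acceptor beside it. It expected a barrier close to those of simple alkyl azides with simple alkynes. The forecaster reasoned that the cost of bending both the azide and the alkyne would mainly set that barrier. The forecaster expected contacts between the azide and the hydroxyl groups or the nucleoside to be lost, and it reasoned that this loss would push the barrier up. Placing the cyclohexyl group next to the substituted sugar carbon should add a further cost, the forecaster thought.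

The forecaster expected the two forming bonds to differ in length at the saddle point. C5-N6 should be the shorter, because the terminal nitrogen N6 would attack the unsubstituted alkyne carbon C5. C2-N1 should be the longer, because it would join two substituted centres and repulsion between the cyclohexyl group and the sugar should hold it back.

In the reactants, C2 and C5 are the two carbons of the terminal triple bond, and C2 is bonded to the sugar ring. The azide chain runs N1, N9, N6, with N1 on the cyclohexyl ring. In the product, C5-N6 and C2-N1 are new bonds of the triazole ring.

As drawn, the step is a cycloaddition of an azide to a terminal alkyne that gives the 1,5-triazole.

Both geometries and energies are those of OrbMol v2 (a neural network potential). The potential imitates ωB97M-V/def2-TZVPD. A small network taught on like steps at the potential's target DFT level corrected geometries and energies alike.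

The measure is gas-phase electronic energy, from the partners' complex.

The energy of the step comes to an energy of reaction of -70.9 kcal/mol from the first minimum to the last. The step has a 22.0 kcal/mol barrier. The blind forecast of 24.0 kcal/mol for the barrier was 2.0 kcal/mol too high. One arrangement and conformer of the partners was followed, and a lower one is not ruled out.

The triazole ring of the product shows C5-N6 measuring 1.35 Å at the path's product end and C2-N1 at 1.35 Å at the product end. Now the saddle point itself. GFN2-xTB gave both the charges and the Wiberg bond orders. The alkyne carbons carry a bond order of 2.59 for C5-C2 in the transition structure, and the azide chain carries a bond order of 1.48 for N1-N9 and a bond order of 2.07 for N9-N6. The two forming bonds have a bond order of 0.28 for C5-N6 and a bond order of 0.26 for C2-N1.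

The optimised structure shows C5-N6 at 2.15 Å at the saddle. The guess of 2.03 Å for C5-N6 turned out 0.12 Å too short. The bond at the sugar carbon comes out with C2-N1 of length 2.12 Å in the transition state. The guess of 2.26 Å for C2-N1 lay 0.14 Å too long.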